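Let us put the two reactions on the board, methyl member above, hydrogen member below: `[H]/N=[C:3](/C)[C:7](=O)[CH:1]=[C:2](C)C>>[H]/N=[C:3](/C)[C:2](C)(C)[CH:1]=[C:7]=O` and `[H]/N=[CH:3]\[C:7](=O)[CH:1]=[C:2](C)C>>[H]/N=[CH:3]\[C:2](C)(C)[CH:1]=[C:7]=O`. In each reactant the imine carbon C3 is bonded to the carbonyl carbon C7, C7 is bonded to C1, and C1 is double-bonded to C2, which carries two methyl groups. Between reactant and product C7-C3 breaks and a new bond joins C3 to C2. C7, C1, C2 and C3 make a ring of four atoms at the saddle point. In the product C2 has four carbon neighbours. The one change we make sits on C3 itself, an atom that gives up one bond and takes on another: a methyl group in `[H]/N=C(/C)C(=O)C=C(C)C`, a hydrogen in `[H]/N=C\C(=O)C=C(C)C`.

What would one expect from the drawings alone? The forecaster reasoned that a methyl group on C3 would make its approach to the substituted C2 more difficult. It thought that the same burden would carry over into the product and would push the saddle point up. The forecaster also pictured C3 as taking on negative character on leaving C7, and it argued that a donating methyl group would not help there. It assumed that any stabilisation of the imine carbon by the methyl group would cancel between reactant and saddle point.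

Now we need energies, and a convention for them: what follows is electronic energy at B3LYP-D3/TZVP in the gas phase wherever nothing else is named, with each barrier counted from the reactant as the data set optimised it on its own. The energies are the RGD1 data set's own, at B3LYP-D3/TZVP; the set assigned each saddle point to its reaction with a trained classifier and reports no path followed from any of them at a DFT level; bond orders and charges are ours, at B3LYP-D3(BJ)/def2-SVP on the data set's geometries. For the pair the calculation gives this result: the barrier in electronic energy at B3LYP-D3/TZVP in the gas phase (above the reactant as the data set optimised it on its own) of the methyl member and that of the hydrogen member lie 0.1 kcal/mol apart, which counts as about the same. On which member has the advantage: the blind forecast that the hydrogen member would have the lower barrier does not hold: the barrier in electronic energy at B3LYP-D3/TZVP in the gas phase (above the reactant as the data set optimised it on its own) for the hydrogen member, 76.5 kcal/mol, and that for the methyl member, 76.4 kcal/mol, are about the same.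

Next we look at the two saddle points, bond by bond. The group stands on C3, and we ask about the new bond to C2. The calculation finds that C3-C2 at the transition state of the methyl member, 2.19 Å, is longer than C2-C3 at the transition state of the hydrogen member, 2.08 Å. For the bond that C3 gives up, C7-C3 at the transition state of the methyl member, 1.94 Å, is longer than that bond at the transition state of the hydrogen member, 1.87 Å. For how far the bonds have changed we need a definition: bond orders are Wiberg bond orders in the IAO basis, at B3LYP-D3(BJ)/def2-SVP on the data set's geometries. By that count, the mean share of their change in bond order that the two forming and breaking bonds have made at the transition state of the hydrogen member, 44%, and that at the transition state of the methyl member, 45%, are about the same, and the transition state is central in both members. On how evenly the bonds change, the synchronicity at the transition state of the methyl member, 0.85, is smaller than that at the transition state of the hydrogen member, 0.94. As for the product side, the calculation gives that the reaction energy in electronic energy at B3LYP-D3/TZVP in the gas phase (between the molecules of the two sides, each as the data set optimised it on its own) for the hydrogen member, 7.7 kcal/mol, and that for the methyl member, 8.3 kcal/mol, are about the same.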